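`C[Se@:7](=[O:8])[C:2](C)(CC#N)[CH3:9]>>C[Se:7][OH:8].C[C:2](CC#N)=[CH2:9]`

`C[Se@:7](=[O:8])[C:2](C)(Cc1c(F)c(F)c(F)c(F)c1F)[CH3:9]>>C[Se:7][OH:8].C[C:2](Cc1c(F)c(F)c(F)c(F)c1F)=[CH2:9]`

As drawn, from left to right, either reaction is a selenoxide syn elimination.

Both reactions share one reacting core. In each reactant, the selenium atom Se7 carries a methyl group, the oxygen atom O8 and the carbon atom C2. C2 bears no hydrogen; besides Se7, it holds the methyl carbon C9, a second methyl group and a methylene group. H9 is the hydrogen on C9 that takes part in the reaction. In both members H9-O8 forms, while H9-C9 and C2-Se7 break, C9-C2 rises to a double bond, and Se7-O8 drops to a single bond.

The one group that is changed stands on the methylene carbon attached to C2. In the cyano member, this carbon carries a cyano group, a carbon atom triple-bonded to nitrogen. In the pentafluorophenyl member, it carries a benzene ring with a fluorine atom on each of the five ring carbons that are not joined to the methylene carbon. The methylene carbon is a neighbour of C2, a reacting atom, and takes no part in the bond changes. The varied group lies beyond it, two bonds from C2.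

Each reaction gives two product molecules. One is the same in both members: a selenenic acid in which Se7 keeps its methyl group and O8, with the former H9 now on O8. The other is an alkene with its double bond between C9 and C2, and C2 retains the second methyl group and the methylene carbon with its cyano or pentafluorophenyl group.

All barriers here come from one level, B3LYP-D3(BJ)/def2-SVP, in the gas phase; for either member a barrier is the height above the reactant at its lowest located minimum; at 1.0 kcal/mol or less a gap counts as too close to call; each structure is optimised at B3LYP-D3(BJ)/def2-SVP, and the harmonic frequencies are computed on it at the same level; the free energies are for 298.15 K, each molecule taken as an ideal gas at 1 atm. The cyano member's barrier stands at 17.2 kcal/mol and the pentafluorophenyl member's at 18.4 kcal/mol in electronic energy; between the two lies a gap of 1.2 kcal/mol, the cyano member being the lower. In free energy the calculation gives 14.0 kcal/mol for the cyano member and 14.5 kcal/mol for the pentafluorophenyl member; at 0.5 kcal/mol apart the two are too close to call. Between electronic energy and free energy the two barriers move by -3.2 kcal/mol (the cyano member) and -3.9 kcal/mol (the pentafluorophenyl member); the gap, the pentafluorophenyl member's barrier less the cyano member's, goes from +1.2 kcal/mol to +0.5 kcal/mol: a move of 0.7 kcal/mol. With 76 pairs of 74 reactions of this class counted, a single barrier moves by a median of 3.9 kcal/mol, the gap of a pair by a median of 0.4 kcal/mol, signs left aside; eight of ten gaps stay within 0.9 kcal/mol; the order that is called in electronic energy, in 50 pairs, stands in free energy in 40, is turned round in 1 and is too close to call in 9; this pair is among those counted. If a further pair of this class is in question, the gap in free energy is usually found within 0.9 kcal/mol of the gap in electronic energy; a barrier by itself moves by 3.9 kcal/mol in the median, at least twice as far as a gap (0.4 kcal/mol); what is counted is what the change of the kind of energy does to a pair's gap, not the error of the harmonic treatment. This pair's own move of the gap, 0.7 kcal/mol, lies within the 0.9 kcal/mol that covers eight cases of ten; and the order that is called in electronic energy cannot be called in free energy.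

How often such an estimate holds was counted on some computed cases of the class; for further cases it may hold less often.

Outside that comparison, on the same geometries, the more reliable ωB97M-V/def2-TZVP gives electronic barriers of 24.9 kcal/mol for the cyano member and 25.6 kcal/mol for the pentafluorophenyl member.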